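Start with what you can read off the drawing: `C[N:6]=[N+:8]=[N-:2].Fc1ccccc1C[C:4]#[CH:7]>>C[n:6]1[n:8][n:2][c:4](Cc2ccccc2F)[cH:7]1`. What sits on the reacting atoms? N6 carries a methyl group, N8 stands in the middle of the nitrogen chain, and N2 at the far end carries no group at all. On the other partner, C7 is the terminal alkyne carbon with its one hydrogen. C4 carries a methylene, and that methylene leads to a benzene ring with a fluorine on the neighbouring ring carbon. Two bonds must form, N6-C7 and N2-C4. The product has a five-membered ring of three nitrogens and two carbons.

As drawn, from left to right, this step is a 1,3-dipolar cycloaddition of an azide to an alkyne.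

What would you expect from the structures alone? The forecaster judged the alkyne to be essentially unactivated. It thought the fluorine too remote to matter. It reasoned that both partners would have to bend considerably before the new bonds could form. The forecaster concluded that the barrier would be the price of this distortion. The forecaster reasoned that trading two pi bonds for two sigma bonds would be a large gain, and it expected the new ring to add to that gain.

So how high is the climb? Here the level is ωB97M-V/def2-TZVP//B3LYP-D3(BJ)/def2-SVP in the gas phase, energies are told in electronic energy and a barrier is measured from the complex of the two partners, save where something else is named. For this step the calculation arrives at a barrier that comes to 23.3 kcal/mol in electronic energy above the complex of the two partners at ωB97M-V/def2-TZVP//B3LYP-D3(BJ)/def2-SVP in the gas phase. The blind forecast of 26.0 kcal/mol for the barrier in electronic energy above the complex of the two partners at ωB97M-V/def2-TZVP//B3LYP-D3(BJ)/def2-SVP in the gas phase came out 2.7 kcal/mol too high.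

Now keep the saddle point and change the kind of energy. With zero-point energy you reach a barrier that comes to 23.4 kcal/mol in electronic energy with zero-point energy above the complex of the two partners at ωB97M-V/def2-TZVP//B3LYP-D3(BJ)/def2-SVP in the gas phase. At B3LYP-D3(BJ)/def2-SVP in the gas phase, electronic energy with zero-point energy in place of electronic energy moves the barrier, counted from the complex of the two partners, by 0.1 kcal/mol: the two values count as about the same. Enthalpy is next, and here you find a barrier that comes to 22.3 kcal/mol in enthalpy above the complex of the two partners at ωB97M-V/def2-TZVP//B3LYP-D3(BJ)/def2-SVP in the gas phase. At B3LYP-D3(BJ)/def2-SVP in the gas phase, enthalpy in place of electronic energy moves the barrier, counted from the complex of the two partners, by 1.0 kcal/mol: the two values count as about the same.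

What is the free energy of activation? It is the gap between the saddle point and the minimum you start from, the quantity that enters a rate expression. Treated harmonically, this step has a barrier that comes to 26.4 kcal/mol in free energy (harmonic, 1 atm) above the complex of the two partners at ωB97M-V/def2-TZVP//B3LYP-D3(BJ)/def2-SVP in the gas phase. At B3LYP-D3(BJ)/def2-SVP in the gas phase, free energy (harmonic, 1 atm) in place of electronic energy raises the barrier, counted from the complex of the two partners, by 3.1 kcal/mol. With the low-mode treatment you read a barrier that comes to 25.1 kcal/mol in free energy (low modes after Grimme, 1 atm) above the complex of the two partners at ωB97M-V/def2-TZVP//B3LYP-D3(BJ)/def2-SVP in the gas phase. At B3LYP-D3(BJ)/def2-SVP in the gas phase, free energy (low modes after Grimme, 1 atm) in place of electronic energy raises the barrier, counted from the complex of the two partners, by 1.8 kcal/mol. The standard state comes last, and there you meet a barrier that comes to 26.4 kcal/mol in free energy (harmonic, 1 M) above the complex of the two partners at ωB97M-V/def2-TZVP//B3LYP-D3(BJ)/def2-SVP in the gas phase and a barrier that comes to 25.1 kcal/mol in free energy (low modes after Grimme, 1 M) above the complex of the two partners at ωB97M-V/def2-TZVP//B3LYP-D3(BJ)/def2-SVP in the gas phase.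

Now hold the geometries still and change the method. What do the other levels say? With the saddle point and the minima on both sides kept as optimised at B3LYP-D3(BJ)/def2-SVP, the barrier in electronic energy above the complex of the two partners in the gas phase comes to 19.0 kcal/mol at B3LYP-D3(BJ)/def2-SVP, 18.3 kcal/mol at B3LYP-D3(BJ)/6-31G(d), 25.5 kcal/mol at M06-2X/def2-TZVP, 20.5 kcal/mol at PBE0-D3(BJ)/def2-TZVP and 23.3 kcal/mol at ωB97M-V/def2-TZVP. Take the moves one at a time. Going from B3LYP-D3(BJ)/def2-SVP to B3LYP-D3(BJ)/6-31G(d)//B3LYP-D3(BJ)/def2-SVP, in electronic energy in the gas phase, moves the barrier, counted from the complex of the two partners, by 0.7 kcal/mol: the two values count as about the same. Next, going from B3LYP-D3(BJ)/def2-SVP to PBE0-D3(BJ)/def2-TZVP//B3LYP-D3(BJ)/def2-SVP, in electronic energy in the gas phase, raises the barrier, counted from the complex of the two partners, by 1.5 kcal/mol. And then, going from B3LYP-D3(BJ)/def2-SVP to M06-2X/def2-TZVP//B3LYP-D3(BJ)/def2-SVP, in electronic energy in the gas phase, raises the barrier, counted from the complex of the two partners, by 6.5 kcal/mol.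

Where does the step lead? The path ends with a reaction energy that comes to -72.5 kcal/mol in electronic energy between the minima at the two ends of the path at ωB97M-V/def2-TZVP//B3LYP-D3(BJ)/def2-SVP in the gas phase. The blind forecast of -62.0 kcal/mol for the reaction energy in electronic energy between the minima at the two ends of the path at ωB97M-V/def2-TZVP//B3LYP-D3(BJ)/def2-SVP in the gas phase came out 10.5 kcal/mol too high. The geometry's own level has a reaction energy that comes to -71.5 kcal/mol in electronic energy between the minima at the two ends of the path at B3LYP-D3(BJ)/def2-SVP in the gas phase.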